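`CC(C)[C:2]([O:4][CH2:7][CH:5]=[CH2:1])=[CH2:9]`

The isopropyl group and the ether oxygen O4 both sit on C2 in the reaction `CC(C)[C:2]([O:4][CH2:7][CH:5]=[CH2:1])=[CH2:9]>>CC(C)[C:2](=[O:4])[CH2:9][CH2:1][CH:5]=[CH2:7]`. As drawn, from left to right, this step is a Claisen-type [3,3]-sigmatropic rearrangement of an allyl vinyl or allyl aryl ether, sulfide or amine. The reactant `[CH2:1]=[CH:5][CH2:7][O:4][C:2](=[CH2:9])C(C)C` is an allyl ether with two different carbon partners on O4. On one side stands C2, which is doubly bonded to the terminal methylene carbon C9 and carries the isopropyl group. On the other side stands the methylene carbon C7, joined to C5, which bears one hydrogen and is doubly bonded to the terminal methylene carbon C1. C9 and C1 are thus the two open ends of the six-atom chain C9, C2, O4, C7, C5, C1. No further group sits on C5, C7, C9 or C1, and the isopropyl group is the one branch on this chain. In the step, C9-C1 forms between the two ends and O4-C7 breaks, so a carbon-carbon bond takes the place of a carbon-oxygen bond. The other four bonds of the chain change their order: C9-C2 drops to a single bond, C2-O4 rises to a double bond, C5-C1 drops to a single bond, and C7-C5 rises to a double bond. At the saddle point the reacting atoms form a ring of six atoms in a boat shape. The product `[CH2:7]=[CH:5][CH2:1][CH2:9][C:2](=[O:4])C(C)C` is an open-chain ketone: C2 bears the carbonyl oxygen O4, and C9 and C1 are now two adjacent methylene carbons that link C2 to the terminal alkene unit of C5 and C7. Counted from the reactant at its lowest located minimum: electronic energies, gas phase, geometries from B3LYP-D3(BJ)/def2-SVP throughout. 30.7 kcal/mol at B3LYP-D3(BJ)/def2-SVP, 36.9 kcal/mol at ωB97M-V/def2-TZVP: this step's barrier moves by +6.2 kcal/mol between the two. In its class, 2,091 steps computed alike, the same change comes to +6.1 kcal/mol in the median and to between +4.8 kcal/mol and +7.6 kcal/mol in eight of ten: this step lies inside that span. The barrier at B3LYP-D3(BJ)/def2-SVP with the class's median added came within 1.5 kcal/mol of the barrier at ωB97M-V/def2-TZVP in eight of ten or more of these steps: allow for as much on a next step of the class. This step's own sum, 36.8 kcal/mol, misses its barrier at ωB97M-V/def2-TZVP by 0.1 kcal/mol: within the allowance.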